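Start with the groups on the reacting atoms, read straight off the drawing: `C=C/[CH:3]=[N+:5](/C)[CH2-:4].C[Se][CH:6]=[CH2:7]>>C=C[C@@H:3]1[N:5](C)[CH2:4][C@@H:6]([Se]C)[CH2:7]1`. As drawn, from left to right, this step is a 1,3-dipolar cycloaddition of an azomethine ylide to an alkene.

The ylide has three reacting atoms in a row: C3, N5 and C4. C3 carries one hydrogen and a vinyl group. The double bond of that vinyl group is attached directly at C3 and is drawn unchanged in the product. N5 carries a methyl group and the formal plus charge, and it is drawn double-bonded to C3. C4 is a methylene end with the formal minus charge.

The alkene partner is a vinyl group on selenium, and the other substituent on selenium is a methyl group. C6 is the alkene carbon that bears the selenium and one hydrogen. C7 is the terminal methylene carbon.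

Now the bonds. Two bonds form: C3-C7 and C4-C6. The ylide carbon with the vinyl group pairs with the terminal carbon of the alkene, and the methylene end of the ylide pairs with the selenium-bearing carbon. C3-N5 drops to a single bond, and C7-C6 drops to a single bond. At the saddle point the reacting atoms form a ring of five atoms, and the transition state is endo.

The product `C=C[C@H:3]1[CH2:7][C@H:6]([Se]C)[CH2:4][N:5]1C` has one new ring, five-membered, closed through C3, C7, C6, C4 and N5. C3 now bears the vinyl group, C6 bears the selenium with its methyl group, and N5 is a neutral ring nitrogen with its methyl group; C3 and C6 are drawn as stereocentres.

The geometries come from B3LYP-D3(BJ)/def2-SVP; the barriers, electronic energies in the gas phase, count from the complex of the two partners. The two molecules first bind to a complex that lies 6.0 kcal/mol below them at B3LYP-D3(BJ)/def2-SVP; the saddle point lies above that complex and 2.8 kcal/mol below the separated molecules: hence the barriers here count from the complex. Keep basis-set superposition in mind: with a double-zeta basis, partners that sit close use each other's basis functions, so the complex and the saddle point both come out a few kcal/mol too low relative to the separated molecules. From B3LYP-D3(BJ)/def2-SVP to ωB97M-V/def2-TZVP this step's barrier goes from 3.2 kcal/mol to 3.6 kcal/mol: by +0.4 kcal/mol. For that change the class's median is +1.5 kcal/mol over 308 steps computed alike; eight of ten lie between +0.4 kcal/mol and +2.5 kcal/mol; this step lies at the lower edge of that span. A next step of this class computed alike: its barrier at B3LYP-D3(BJ)/def2-SVP plus the class's median, give or take 1.1 kcal/mol, is what to expect at ωB97M-V/def2-TZVP: it held in eight of ten or more of these steps. For this step too the sum came within the allowance: 4.7 kcal/mol, 1.1 kcal/mol from its barrier at ωB97M-V/def2-TZVP; without the median added the miss is 0.4 kcal/mol; this step is one of the 308 steps counted.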